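`C[Si](C)(C)c1ccc(-[c:7]2[n:8][n:4][n:5](C)[n:9]2)o1`

A methyl group sits on N5 and a furan ring sits on C7 in the tetrazole of this reaction: `C[Si](C)(C)c1ccc(-[c:7]2[n:8][n:4][n:5](C)[n:9]2)o1>>C[Si](C)(C)c1ccc([C:7]#[N+:9][N-:5]C)o1.[N:4]#[N:8]`. As drawn, from left to right, this step is a loss of dinitrogen from a 2,5-disubstituted tetrazole to a nitrile imine.

The tetrazole is a ring of five atoms, one carbon and four nitrogens, and as drawn it bears no formal charges. Walking round the ring from C7, the atoms run N8, N4, N5, N9 and back to C7. So N5, the atom with the methyl group, has N4 on one side and N9 on the other, and C7 has N8 on one side and N9 on the other. N9 stands between C7 and N5 and carries no group. N4 and N8 are the adjacent pair and carry no group either. The furan is joined to C7 through the ring carbon next to the furan oxygen. The carbon on the other side of that oxygen bears the trimethylsilyl group, so the furan carries its two groups, the tetrazole and the trimethylsilyl group, on the two carbons flanking its oxygen. The furan and the silicon group carry no labels, and they come through the step unchanged as drawn.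

Two bonds break, both in the tetrazole ring. C7-N8 breaks, and N5-N4 breaks. N8 is bonded to C7 and N4 is bonded to N5, so each atom of the adjacent pair is tied to the rest of the ring by exactly one of the breaking bonds. Those two cuts take N4 and N8 out of the ring as a pair, still joined to each other, and they depart as dinitrogen, drawn with a triple bond between N4 and N8. No bond joins atoms that were apart in the tetrazole. What stays behind is an open chain: the furan on C7, then N9, then N5 with its methyl group. In the drawn product C7-N9 is a triple bond and N9-N5 is a single bond, with a formal positive charge on N9 and a formal negative charge on N5. The methyl group stays on N5 and the furan stays on C7, so the two groups that the ring held now sit at the two ends of the chain.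

Counted from the minimum at the reactant end of the path, the energies are electronic, at B3LYP-D3(BJ)/def2-SVP in the gas phase; how far a bond has come is measured by the share made of its change in Wiberg bond order from end to end of the path. 43.5 kcal/mol up to the saddle point, +21.6 kcal/mol from end to end of the path. The saddle point in numbers: C7-N8 1.81 Å (bond order 0.53) and N5-N4 2.10 Å (bond order 0.36). On the mean the two breaking bonds have come 66% of their way at the saddle point; the 328 steps of its class computed alike show a median of 68%, eight of ten between 67% and 71%: this step lies at the lower edge of that span, within a point of its end. Halved at the median of their reaction energies, +20.2 kcal/mol, these steps show a median of 68% at the saddle points of the less uphill half and of 68% in the other half: within a point of each other: in this class the two halves do not part; this step is of the more uphill half. Three classes, computed alike and ordered by their median reaction energies, each with that median and, behind it, the median of how far the bonds have come at its saddle points: a gas-phase insertion of a singlet carbene into the O-H bond of a single alcohol molecule, 86 steps: -65.5 kcal/mol, 48%; a [2,3]-sigmatropic rearrangement of an allylic sulfoxide or selenoxide (the Mislow-Evans type), 97 steps: -10.3 kcal/mol, 45%; this step's class, 328 steps: +20.2 kcal/mol, 68%. Within 3 points of the median of this step's class: there lie eight of ten or more of its steps, and so much a next step of the class has to allow for. At the more reliable ωB97M-V/def2-TZVP the median reaction energy for the [2,3]-sigmatropic rearrangement of an allylic sulfoxide or selenoxide would be about -1 kcal/mol in place of -10.3 kcal/mol. By experiment, the equilibrium between an allylic sulfoxide and its sulfenate usually lies on the side of the sulfoxide.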